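`C[C:5]1([C:1](=O)C(F)(F)F)[CH:2]=[CH:6][CH:7]=[CH:4]1>>C[C:5]1=[CH:4][CH:7]=[CH:6][C@@H:2]1[C:1](=O)C(F)(F)F`

`CC(C)[C:1](=O)[C:5]1(C)[CH:2]=[CH:6][CH:7]=[CH:4]1>>CC(C)[C:1](=O)[C@H:2]1[C:5](C)=[CH:4][CH:7]=[CH:6]1`

The two reactions drawn here belong to one class: read from left to right, each is a [1,5]-sigmatropic shift of an acyl group around a cyclopentadiene ring.

One change separates the two structures: the group on C1 is a trifluoromethyl group in the trifluoromethyl member and an isopropyl group in the isopropyl member. C1 is the carbonyl carbon of a ketone. The changed group sits directly on C1, an atom that loses one bond and gains another. The rest of the drawing is shared. Each reactant holds a cyclopentadiene ring of five carbons. Its one saturated atom, C5, carries a methyl group and the acyl group, and its ring neighbours are C2 and C4. In both reactions C1-C5 breaks and C1-C2 forms, in the same step. Around the ring, C5-C4 rises to a double bond and C6-C7 rises to a double bond, while C2-C6 drops to a single bond and C7-C4 drops to a single bond. Each product is again a methylcyclopentadiene carrying the acyl group. The acyl group now stands on C2, which keeps its hydrogen and becomes the saturated ring atom. C5 keeps its methyl group and is now a doubly bonded ring carbon.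

Each structure is the one optimised in the gas phase, with the solvent model added by a single-point calculation; the zero of both barriers is the reactant at its lowest located minimum; gaps of 1.0 kcal/mol or less are left uncalled; all barriers here are electronic energies from one level, B3LYP-D3(BJ)/def2-SVP.

In the gas phase the calculation gives 21.4 kcal/mol for the trifluoromethyl member and 18.4 kcal/mol for the isopropyl member: the two lie 3.0 kcal/mol apart, and the isopropyl member has the lower barrier.

In a conductor-like polarizable continuum model of toluene, the trifluoromethyl member has a barrier of 21.4 kcal/mol and the isopropyl member one of 18.8 kcal/mol; the isopropyl member's is the lower by 2.6 kcal/mol.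

Between the gas phase and the conductor-like model of toluene the two barriers move by 0.0 kcal/mol (the trifluoromethyl member) and +0.4 kcal/mol (the isopropyl member); with its sign, as the isopropyl member's barrier less the trifluoromethyl member's, the gap reads -3.0 kcal/mol and then -2.6 kcal/mol: a move of 0.4 kcal/mol.

Taking the counted pairs of the class together, 119 pairs of 98 reactions, a single barrier moves by a median of 0.2 kcal/mol, the gap of a pair by a median of 0.1 kcal/mol, signs left aside; eight of ten gaps stay within 0.3 kcal/mol; taken over the 33 pairs whose gap is called in the gas phase: the same order in the conductor-like model of toluene in 29, the other order in none, too close to call in 4; this pair is one of those counted.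

With a further pair of the class in view, the gap in the gas phase stands for the gap in the conductor-like model of toluene, give or take 0.3 kcal/mol in eight cases of ten; a single barrier is another matter: its median move, 0.2 kcal/mol, is at least twice the gap's, 0.1 kcal/mol; how true the continuum model is lies outside these numbers.

For this pair the gap's move is 0.4 kcal/mol: beyond the 0.3 kcal/mol that covers eight cases of ten; the isopropyl member has the lower barrier in the gas phase and in the conductor-like model of toluene alike: the order holds.

How often such an estimate holds was counted on some computed cases of the class; for further cases it may hold less often.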